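In `O=[C:2]1[CH2:8][C@:9](c2ccncc2)(C(F)(F)F)[O:4]1>>O=[C:2]=[CH2:8].FC(F)(F)[C:9](c1ccncc1)=[O:4]`, C9 bears a pyridine ring and a trifluoromethyl group, and C2 bears a carbonyl oxygen outside the ring. As drawn, from left to right, this step is a [2+2] cycloreversion of a beta-lactone to a ketene and a carbonyl compound.

What is the reactant? It is the beta-lactone `O=[C:2]1[CH2:8][C@:9](c2ccncc2)(C(F)(F)F)[O:4]1`, with a four-membered ring that runs from C2 to C8, on to C9, on to O4 and back to C2. C2 is the carbonyl carbon of the lactone. O4 is the ring oxygen, joined to C2 on one side and to C9 on the other. C8 is a methylene carbon with two hydrogens, and it stands between C2 and C9.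

What else sits at C9? This carbon is the stereocentre of the molecule, and it carries no hydrogen. Its four bonds go to C8, to O4, to the trifluoromethyl carbon and to a carbon of the pyridine ring. That ring carbon stands para to the pyridine nitrogen.

How does the ring divide? Two bonds of the ring break, C8-C9 and O4-C2, and these two share no atom. The four ring atoms fall into two pairs, C2 with C8 and C9 with O4. No bond forms between atoms that stood apart in the reactant. As drawn, no bond of the pyridine ring or of the trifluoromethyl group changes.

What is new on the right? C8-C2 rises to a double bond, and C9-O4 rises to a double bond. One molecule stands on the left and two stand on the right. The first is ketene, `[CH2:8]=[C:2]=O`, where C2 bears two double bonds, one to C8 and one to its carbonyl oxygen. The second is the ketone `[O:4]=[C:9](c1ccncc1)C(F)(F)F`, where O4 is now a carbonyl oxygen on C9.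

B3LYP-D3(BJ)/def2-SVP for energies, geometries and harmonic frequencies alike, an ideal gas at 298.15 K and 1 atm; in this class one molecule passes through the saddle point, and barriers count from the reactant at its lowest located minimum. A Gibbs free energy of activation adds to the electronic barrier the changes in zero-point energy, thermal enthalpy and, times minus the temperature, entropy. The barrier goes from 53.5 kcal/mol in electronic energy to 50.4 kcal/mol in free energy: by -3.1 kcal/mol. The entropy term alone comes to -0.7 kcal/mol: a single molecule keeps its translation and nearly all its rotation on the way to the saddle point.

Over 166 counted reactions of the class: a median of -3.4 kcal/mol, -4.2 kcal/mol to -2.7 kcal/mol for four in five; here it lies inside that range. A margin of 0.8 kcal/mol around the electronic barrier less 3.4 kcal/mol took in at least four in five of these reactions: keep it for a further reaction. 53.5 kcal/mol less 3.4 kcal/mol leaves 50.1 kcal/mol; computed: 50.4 kcal/mol; the gap, 0.3 kcal/mol, lies inside the margin.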